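The bonds at stake in `[H]/[O+:2]=[C-:1]/[CH:8](N)[C:6]#N>>N#[C:6]/[C:1]([OH:2])=[CH:8]/N` are C1-C6, which has to be made, and C8-C6, which has to be broken. A class here gathers steps in which the same bonds change; in this step a carbon-carbon bond forms, a carbon-carbon bond breaks, a carbon-carbon single bond becomes a double bond and a carbon-oxygen double bond becomes a single bond; its fellow members are steps that start from one molecule, from a public data set, recomputed here. Membership goes by the changing bonds and by which of them share an atom, not by what else the molecule bears; the largest member has 10 non-hydrogen atoms. The reactant `[H]/[O+:2]=[C-:1]/[CH:8](N)[C:6]#N` is an open chain with no ring. Its end atom C1 carries a formal negative charge and has two neighbours, with a double bond to O2 and a single bond to C8. O2 carries the matching formal positive charge and one hydrogen. C8 is a saturated carbon with four different neighbours: C1, a hydrogen, an amino group and the cyano group, which is attached through its carbon, C6. In this step the cyano group changes places, from C8 to the neighbouring C1. At the saddle point three of the four labelled atoms form a ring, and the other labelled atom lies outside it. On the way to the product `N#[C:6]/[C:1]([OH:2])=[CH:8]/N`, C1-C8 rises to a double bond and C1-O2 drops to a single bond. The formal charges are gone, C1 now bears a hydroxyl group and the cyano group, and C8 bears the amino group and a hydrogen. The geometries come from B3LYP-D3(BJ)/def2-SVP; the barriers, electronic energies in the gas phase, count from the minimum at the reactant end of the path. This step's barrier reads 10.5 kcal/mol at B3LYP-D3(BJ)/def2-SVP and 14.0 kcal/mol at ωB97M-V/def2-TZVP, a move by +3.5 kcal/mol. Its class, 62 steps computed alike, has a median of +2.4 kcal/mol for that change, with eight of ten from +0.4 kcal/mol to +3.7 kcal/mol: this step lies inside that span. Take the barrier at B3LYP-D3(BJ)/def2-SVP of a next step computed alike and add the median of its class; the barrier at ωB97M-V/def2-TZVP should lie within 2.0 kcal/mol of that: eight of ten or more of the counted steps lay inside. Two distances for this step: 3.5 kcal/mol between its barriers at B3LYP-D3(BJ)/def2-SVP and at ωB97M-V/def2-TZVP as they stand, 1.1 kcal/mol once the median is added (12.9 kcal/mol): the latter is within the allowance. This step belongs to the 62 steps counted.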